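Take a look at this step and ask which groups sit on the reacting atoms: `C[c:8]1[n:3][n:9][cH:1][n:5][n:10]1.CS[C:4]#[CH:6]>>CS[C:4]1=[CH:6][C@H:1]2[N:9]=[N:3][C@:8]1(C)[N:10]=[N:5]2`. The step drawn here, read from left to right, is a Diels-Alder reaction of an azine with an alkyne. The azine is a six-membered ring of four nitrogen atoms and two carbon atoms. What do those two carbons carry? C8 bears a methyl group and C1 a hydrogen. In the alkyne, C4 bears a methylthio group, attached through its sulfur, and C6 a hydrogen. What is new on the product side? Two bonds form: C8-C4, which joins the methyl-bearing carbon to the sulfur-bearing one, and C1-C6, which joins the two carbons that bear hydrogen. And what is gone? You will find no pair of atoms that loses its link outright; the change lies in the bond orders as drawn. C4-C6, a triple bond in the alkyne, is a double bond in the product. C8-N3, C8-N10, N5-C1 and N9-C1 each drop to a single bond, while N3-N9 and N10-N5 each rise to a double bond. The product is one bicyclic molecule: you can read C8 and C1 as its bridgeheads, linked by three bridges of two atoms each, namely C4 and C6, N3 and N9, N10 and N5. Electronic energies in the gas phase are used throughout; one set of geometries, optimised at B3LYP-D3(BJ)/def2-SVP, serves both levels; each reaction energy is taken between the separate, relaxed molecules of the two sides. For this step the calculation gives a reaction energy of -42.2 kcal/mol at B3LYP-D3(BJ)/def2-SVP and of -36.7 kcal/mol at B3LYP-D3(BJ)/def2-TZVP: a shift of +5.5 kcal/mol. For this class (182 counted steps), shifts run from +4.1 kcal/mol to +6.1 kcal/mol in eight cases of ten, with a median of +5.2 kcal/mol; this step is among those counted and lies inside that span. With a further step of this class in hand, the class's rule gives that step's reaction energy at B3LYP-D3(BJ)/def2-TZVP as the one at B3LYP-D3(BJ)/def2-SVP plus 5.2 kcal/mol, usually to within 1.1 kcal/mol, as far as that span reaches from the median; the margin is on the shift between the two levels alone, not on how accurate either level is. For this step the rule yields -42.2 kcal/mol plus 5.2 kcal/mol, that is -37.0 kcal/mol; at B3LYP-D3(BJ)/def2-TZVP the calculation gives -36.7 kcal/mol; the two values lie 0.3 kcal/mol apart, inside the margin; without the median shift the two values lie 5.5 kcal/mol apart.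

How often such an estimate holds was counted on some computed cases of the class; for further cases it may hold less often.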